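A: Here is case A, `c1cc(-c2cc[nH]n2)[cH:5][c:2]2c1[nH]c([n:6][c:9]2-[c:8]1[c:1](ccc[cH:3]1)[O:4]C)=O`. It opens at a pyrazole ring, which bonds a benzene ring. That benzene ring shares C2 and its neighbour with a ring holding a carbonyl group and a nitrogen with hydrogen. C9 sits in that ring between C2 and N6, and it bonds C8 of a benzene ring with a methoxy group.

B: Mine is case B, `c1c(c2c[n:17][n:10](-[c:16]3[c:15](ccc[cH:11]3)[O:13]C)[c:14]2[n:12]c1)-c1cnccc1C`. It opens at a methyl group on a pyridine ring. That ring bonds a carbon of another pyridine ring, which holds N12 and is fused at C14 to a pyrazole ring. N17-N10 lies in the pyrazole ring, and N10 bonds C16 of a benzene ring with a methoxy group.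

A: The energies and structures rest on OrbMol v2, which is a neural network potential.

B: What motion do we follow?

A: The step, each time, is a biaryl-type turn through the plane. In each drawing, a benzene ring with a methoxy group hangs on a fused pair of rings. At C8-C9 a carbon meets a carbon, whereas at N10-C16 a pyrazole nitrogen meets a carbon.

B: Which neighbours does case A bring?

A: Around C8-C9 of case A, C1 bears a methoxy group, C3 bears a hydrogen, C2 belongs to a fused ring and N6 is bare. Going through the plane brings C1 of case A past N6 and C3 past C2. The twist of one ring against the other of case A moves from about 55° through 17° at the top of the barrier to about 75°. The dihedral angle C1-C8-C9-C2 of case A is 159° at the top of the barrier.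

B: H5 sits on the carbon beside C2, and O4 is the methoxy oxygen. What happens to those atoms?

A: At the top of the barrier, where C1 of case A meets N6, O4···N6 is down to 2.52 Å. On the edge where C3 of case A faces C2, the closest contact at the top of the barrier is H3···H5 at 1.69 Å.

B: And the bond and the angle at C9?

A: In the starting form C8-C9 of case A is 1.49 Å, at the top of the barrier 1.50 Å, in the final form 1.49 Å. The angle C8-C9-N6 of case A goes from 116° in the starting form to 116° at the top of the barrier and to 117° in the final form.

B: The scale is gas-phase electronic energy, from the first minimum. The path takes a climb of 16.3 kcal/mol to the saddle point for case A.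

A: One starting conformer of each molecule was followed.

B: Then comes a return barrier of case A of 14.6 kcal/mol. The end of case A lies 1.7 kcal/mol above the start.

A: And the neighbours in case B?

B: Of the four atoms beside the axis of case B, N17 is bare, C14 belongs to a fused ring, C11 bears a hydrogen and C15 bears a methoxy group. At the top of the barrier C14 of case B faces C11 and N17 faces C15. The twist of one ring against the other of case B moves from about 75° through 0° at the top of the barrier to about 75°. The dihedral angle C14-N10-C16-C15 of case B is 180° at the top of the barrier. H11 sits on C11, and O13 is the methoxy oxygen.

A: What happens to those atoms?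

B: At the top of the barrier, where C14 of case B meets C11, N12···H11 is down to 2.12 Å. At the top of the barrier, where N17 of case B meets C15, N17···O13 is down to 2.58 Å. The angle N17-N10-C16 of case B is 121° at all three points. At the top of the barrier N10-C16 of case B comes to 1.43 Å; it is 1.42 Å in the starting form and 1.42 Å in the final form.

A: And the energy?

B: The climb here costs a barrier of 6.4 kcal/mol for case B. End minus start of case B comes to 0.1 kcal/mol, and the two count as level.

A: What reference stands behind these energies?

B: The potential was built to copy ωB97M-V/def2-TZVPD.

A: Set the barriers side by side.

B: From case B to case A the barrier goes up by 9.9 kcal/mol.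

A: And the frameworks?

B: These molecules differ in more than the groups beside the axis.

A: And the paths?

B: Each molecule has one computed saddle point here, and others may exist.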